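What correction separates the two reaction energies that can be quoted for this step, and which way does it run?

Start from the drawing: `C[C:3](=[CH2:7])[CH:9]=[O:2].C1[CH:4]=[CH:6]1>>C[C:3]1=[CH:9][O:2][C@H:6]2C[C@H:4]2[CH2:7]1`. As drawn, from left to right, this step is a hetero-Diels-Alder reaction of a heterodiene with an alkene.

On the left, C3 of `[CH2:7]=[C:3](C)[CH:9]=[O:2]` carries a methyl group and stands between a methylene end, C7, and an aldehyde carbon, C9, whose oxygen is O2. The partner, `[CH:6]1=[CH:4]C1`, is a three-membered ring whose double bond joins C4 and C6; each of these two carbons carries one hydrogen, and the third ring member is a methylene group. On the right stands one molecule, `C[C:3]1=[CH:9][O:2][C@H:6]2C[C@H:4]2[CH2:7]1`: a six-membered ring of C3, C9, O2, C6, C4 and C7, which shares the C4-C6 edge with a three-membered ring. Two bonds are new: C7-C4 forms at the methylene end, and O2-C6 forms at the oxygen. Of the double bonds on the left, C7-C3, C9-O2 and C4-C6 each drop to a single bond, while C3-C9 rises to a double bond. On the right, C4 and C6 are drawn as stereocentres.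

The level is B3LYP-D3(BJ)/def2-SVP in the gas phase, for geometries and harmonic frequencies too; throughout this class two molecules become one; a reaction energy here is the product side's energy less the reactant side's, taken between the separate, relaxed molecules of the two sides. In electronic energy the reaction energy is -54.9 kcal/mol, with zero-point energy -48.8 kcal/mol: this step's correction comes to +6.1 kcal/mol. The correction is a change in zero-point energy, the energy that every vibration keeps even at absolute zero: one molecule made from two has more vibrations than the two had together. For the 22,029 computed steps of whatever class in which two molecules become one, the largest with 28 non-hydrogen atoms, the median correction is +4.5 kcal/mol, four in five from +3.4 kcal/mol to +5.6 kcal/mol; so a step of no known class is estimated by its electronic reaction energy plus 4.5 kcal/mol, with 1.1 kcal/mol as the margin. That margin comes from the classes counted, most of them cycloadditions, and holds less often outside them. Counting this class alone, 174 steps give a median correction of +5.3 kcal/mol, four in five between +4.9 kcal/mol and +6.0 kcal/mol; the step told here stands over that range. With the class known, add 5.3 kcal/mol to a further step's electronic reaction energy to get the one with zero-point energy, with a margin of 0.7 kcal/mol, as far as that range reaches from the median; what the margin covers is the correction's spread, not the error of a reaction energy. Worked on this step, the rule by the count of molecules gives -50.4 kcal/mol; computed: -48.8 kcal/mol; 1.6 kcal/mol apart, outside the count's margin of 1.1 kcal/mol. Worked with the class's median, -54.9 kcal/mol plus 5.3 kcal/mol comes to -49.6 kcal/mol, 0.8 kcal/mol from the computed -48.8 kcal/mol, outside the class's margin of 0.7 kcal/mol; here the class's rule comes nearer.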